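What can be read off the drawings before any energy is asked for? In `F[C:9]([CH:4]=[CH2:2])=[CH2:1]` a fluorine sits on C9, an inner carbon of the four-carbon chain, and the two ends, C1 and C2, are plain methylene groups. In `CN1C(=O)[CH:7]=[CH:3]C1=O` each of the ring carbons C7 and C3 is bonded to a carbonyl group of the five-membered imide ring, whose nitrogen carries a methyl group. The product `CN1C(=O)[C@H:7]2[CH2:2][CH:4]=[C:9](F)[CH2:1][C@H:3]2C1=O` shows what has to happen. C2-C7 forms and C1-C3 forms. C4-C9 rises to a double bond, while C2-C4, C9-C1 and C7-C3 each drop to a single bond. At the saddle point the reacting atoms form a ring of six atoms, and its shape is endo.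

How high is the barrier? And of which kind of energy, counted from where, at which level, in which medium? A convention has to stand before any value: unless something else is named, an energy here is an electronic energy at ωB97M-V/def2-TZVP on geometries from B3LYP-D3(BJ)/def2-SVP in the gas phase, and a barrier is counted from the separated molecules.

With that fixed, the calculation gives a barrier in electronic energy above the separated molecules at ωB97M-V/def2-TZVP//B3LYP-D3(BJ)/def2-SVP in the gas phase that comes to 13.4 kcal/mol. What does the vibrating molecule change? With the zero-point term the sceptic finds a barrier in electronic energy with zero-point energy above the separated molecules at ωB97M-V/def2-TZVP//B3LYP-D3(BJ)/def2-SVP in the gas phase that comes to 15.0 kcal/mol. The thermal step that comes next leads to a barrier in enthalpy above the separated molecules at ωB97M-V/def2-TZVP//B3LYP-D3(BJ)/def2-SVP in the gas phase that comes to 14.2 kcal/mol.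

What is the quantity that enters a rate expression? The free energy of activation is the difference in free energy between the saddle point and the chosen starting point. Computed for this step, it is a barrier in free energy (harmonic, 1 atm) above the separated molecules at ωB97M-V/def2-TZVP//B3LYP-D3(BJ)/def2-SVP in the gas phase that comes to 28.6 kcal/mol. How large is that move in itself? On the geometry's own level, going from electronic energy to free energy (harmonic, 1 atm) at B3LYP-D3(BJ)/def2-SVP in the gas phase raises the barrier, counted from the separated molecules, by 15.1 kcal/mol. Does the handling of the soft vibrations matter? Treated the other way, the same saddle point has a barrier in free energy (low modes after Grimme, 1 atm) above the separated molecules at ωB97M-V/def2-TZVP//B3LYP-D3(BJ)/def2-SVP in the gas phase that comes to 28.9 kcal/mol. And the standard state? Changing it yields a barrier in free energy (low modes after Grimme, 1 M) above the separated molecules at ωB97M-V/def2-TZVP//B3LYP-D3(BJ)/def2-SVP in the gas phase that comes to 27.0 kcal/mol.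

Next, what does the choice of level do when nothing is reoptimised? Keeping the structures of the saddle point and of the minima on both sides as B3LYP-D3(BJ)/def2-SVP gave them, the barrier in electronic energy above the separated molecules in the gas phase is 6.6 kcal/mol at B3LYP-D3(BJ)/def2-SVP, 4.8 kcal/mol at PBE0-D3(BJ)/def2-SVP, 8.0 kcal/mol at PBE0-D3(BJ)/def2-TZVP and 13.4 kcal/mol at ωB97M-V/def2-TZVP. Two of these can be held against the level of the geometry. Set against B3LYP-D3(BJ)/def2-SVP, PBE0-D3(BJ)/def2-SVP//B3LYP-D3(BJ)/def2-SVP lowers the barrier, counted from the separated molecules, by 1.8 kcal/mol, both in electronic energy in the gas phase. Set against B3LYP-D3(BJ)/def2-SVP, PBE0-D3(BJ)/def2-TZVP//B3LYP-D3(BJ)/def2-SVP raises the barrier, counted from the separated molecules, by 1.5 kcal/mol, both in electronic energy in the gas phase.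

Last, what does a surrounding medium do? Going from the gas phase to a conductor-like polarizable continuum model of toluene at B3LYP-D3(BJ)/def2-SVP, in electronic energy, moves the barrier, counted from the separated molecules, by 0.4 kcal/mol, which counts as about the same. Going from the gas phase to a conductor-like polarizable continuum model of acetonitrile at B3LYP-D3(BJ)/def2-SVP, in electronic energy, moves the barrier, counted from the separated molecules, by 0.9 kcal/mol, which counts as about the same.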